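The drawn structures come first: `Clc1ccccc1-c1sc(nn1)N(C(C)C)[NH:9][CH3:2].C1(=O)c2c(C(=O)[N:7]1[O:4])cccc2>>c1(sc(-c2ccccc2Cl)nn1)N(C(C)C)[NH:9][CH2:2].O=C1[N:7](C(=O)c2c1cccc2)[OH:4]`. In the substrate `n1nc(N([NH:9][CH3:2])C(C)C)sc1-c1ccccc1Cl`, the methyl carbon C2 sits on N9, and N9 is bonded to a second nitrogen. In the phthalimide oxyl `O=C1c2c(C(=O)[N:7]1[O:4])cccc2`, the oxygen O4 sits on the ring nitrogen N7. Between the two sides, C2-H2 breaks and H2-O4 forms. As drawn, the step is a hydrogen atom transfer to the phthalimide N-oxyl radical.

What has to be known before any barrier can be judged? The forecaster was shown the drawings, the bonds that change, the method and what was asked, but no number. How strong is the bond at C2? The forecaster reasoned that the lone pair on N9 would weaken it. How much does the new bond pay back? It expected the oxygen-hydrogen bond to be somewhat weaker, so the step should be mildly uphill. The forecaster argued that the electrophilic oxyl oxygen would pull on a hydridic hydrogen next to nitrogen. It thought the ring on the neighbouring nitrogen would temper this donation. Zero-point loss was thought to lower the electronic barrier. The forecaster assumed a contact between the partners that would have to be reorganised to reach a near-linear arrangement. It expected the tighter transition state to lose low-mode entropy, so the free energy barrier should stand above the electronic one. And the geometry? The forecaster expected a slightly late transition state, with the transferring hydrogen near the middle. It guessed one length for C2-H2 and one for H2-O4.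

What stands behind each energy has to be stated: gas-phase free energy (low modes treated after Grimme, at 298 K and 1 atm) is meant, counted from the complex of the two partners. Both energies and geometries were computed with the neural network potential OrbMol v2. The potential imitates ωB97M-V with def2-TZVPD. Every electronic energy holds a correction from a small network taught on similar steps at the potential's target DFT level.

How do products and reactants compare? The computation finds an 8.4 kcal/mol reaction energy, from one end of the path to the other, where the products remain together as one complex. And how high is the step? It has an activation barrier of 24.8 kcal/mol. The blind forecast of 12.0 kcal/mol for the barrier ended up 12.8 kcal/mol too low. The barrier counts from a single arrangement and conformer of the partners, and a lower one may exist.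

Where does H2 stand at the saddle point? On the carbon side, the structures show C2-H2 at 1.09 Å at the path's reactant end and a C2-H2 distance of 1.29 Å in the transition structure. The forecast of 1.30 Å for C2-H2 was 0.01 Å too long.

Do the bonds beside the reacting atoms respond? The carbon-nitrogen bond has C2-N9 at 1.46 Å at the reactant end, a C2-N9 distance of 1.40 Å in the transition structure and a C2-N9 distance of 1.39 Å at the product end. The oxyl group has N7-O4 measuring 1.25 Å in the path's first minimum, an N7-O4 distance of 1.32 Å at the saddle point and an N7-O4 distance of 1.37 Å at the product end.

That leaves the oxygen side of H2. The hydroxy group of the product has H2-O4 measuring 0.99 Å at the path's end, against an H2-O4 distance of 1.32 Å at the saddle point. The guess of 1.22 Å for H2-O4 came out 0.10 Å too short. A hydrogen bond that is not drawn joins the former H2 to a ring nitrogen (three bonds from N9) at the end. A hydrogen bond that is not drawn joins a hydrogen on nitrogen that stays on its atom to a carbonyl oxygen (two bonds from N7) at the saddle point and at the end. Thermal terms come from the uncorrected potential.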